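What are the lengths of the two changing bonds at the saddle point, and how high is the barrier, when the substrate meets the bromomethane?

The reaction as drawn is `c1cc(ccc1)-c1cccc(-c2nc3c(o2)CC[N:8](C3)C)c1C.[CH3:2][Br:3]>>c1cccc(-c2cccc(c2C)-c2nc3C[N+:8]([CH3:2])(C)CCc3o2)c1.[Br-:3]`. In kind, the step is a displacement of halide from an alkyl halide by a tertiary amine.

One bond forms, N8-C2, and one breaks, C2-Br3. Which groups sit on the reacting atoms? N8 bears a methyl group and two methylene carbons, and both of these carbons belong to a ring. That ring is six-membered and shares an edge with a five-membered ring of oxygen, nitrogen and three carbons. The five-membered ring carries a benzene ring, which in turn bears a methyl group and a phenyl group. None of the bonds in that part of the substrate changes in the drawn reaction. C2 carries three hydrogens and Br3. In the product N8 bears a formal positive charge, and Br3 is a bromide anion.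

What lengths do the two bonds take? The bromomethane has C2-Br3 at 1.94 Å at the reactant end of the path. The saddle point shows 1.93 Å for N8-C2 and 2.46 Å for C2-Br3 at the saddle point. The product has N8-C2 of length 1.52 Å at the product end.

How much of each bond is present at the saddle point? Here GFN2-xTB supplied charges and Wiberg bond orders. The computation yields N8-C2 with a bond order of 0.38 at the transition state and C2-Br3 with a bond order of 0.56.

Which partner gives electrons to the other? The substrate has given up charge at the transition state, and the bromomethane has taken up charge at the transition state.

That leaves the height of the barrier. For the energies, the zero is the complex of the two partners, with gas-phase electronic energy, where nothing else is named. Behind both geometries and energies stands the neural network potential OrbMol v2. This step has a 25.7 kcal/mol barrier. The path began from a single initial conformer. The potential aims to copy ωB97M-V with def2-TZVPD.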